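`C=C(C)/[C:3](=[N:2]/[CH:6]=C)[NH:1]C`

The bonds to be made and broken lie among the labelled atoms N1, N2, C3 and C6 of `C=C(C)/[C:3](=[N:2]/[CH:6]=C)[NH:1]C>>C=C(C)[C:3]#[N:2].C=[CH:6][NH:1]C`. A class here gathers steps in which the same bonds change; in this step a carbon-nitrogen bond forms, two carbon-nitrogen bonds break and a carbon-nitrogen double bond becomes a triple bond; its fellow members are steps that start from one molecule, from a public data set, recomputed here. For the class it counts which bonds change and which of them share an atom, nothing else in the molecule; no member has more than 9 non-hydrogen atoms.

The reactant is an open-chain amidine, a single molecule with no ring as drawn. C3 is doubly bonded to N2 and singly bonded to N1, and it bears an isopropenyl group. N1 carries a methyl group and one hydrogen. N2 carries the vinyl group through C6, whose other carbon is a methylene end. N1 and C6 share no bond in the reactant; the path between them runs through C3 and N2. In the step, N1-C6 forms as a new bond, C6-N2 breaks, and N1-C3 breaks. C3-N2 rises to a triple bond. At the saddle point the four reacting atoms N1, C3, N2 and C6 form a ring. Two molecules result. One is a nitrile, in which C3 bears the isopropenyl group and N2 has the triple bond as its sole bond. The other is a secondary enamine, in which N1 bears the methyl group, its hydrogen and the vinyl group, now attached through C6.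

Gas phase, electronic energies, barriers from the minimum at the reactant end of the path; the geometries come from B3LYP-D3(BJ)/def2-SVP. This step's barrier is 74.3 kcal/mol at M06-2X/def2-TZVP and 73.1 kcal/mol at ωB97M-V/def2-TZVP: it moves by -1.2 kcal/mol. Eight of ten of the 36 steps of its class computed alike show a move between -2.0 kcal/mol and -0.4 kcal/mol, with a median of -1.3 kcal/mol: this step lies inside that span. For a next step of this class computed alike, add the class's median to its barrier at M06-2X/def2-TZVP and allow 0.9 kcal/mol either way for the barrier at ωB97M-V/def2-TZVP: the sum lay that near in eight of ten or more of the steps counted. Taken as it is, this step's barrier at M06-2X/def2-TZVP misses the one at ωB97M-V/def2-TZVP by 1.2 kcal/mol; the class's median added gives a sum of 73.0 kcal/mol, 0.1 kcal/mol away: within the allowance. This step is one of the 36 steps counted.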